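`CC(C)(C)[C:9](=[CH2:7])[N-:3][N+:2]#[C:1]C`

Which bonds change in this step, and how high is its barrier?

Start with what is drawn: a methyl group sits on C1, a tert-butyl group sits on C9, and C7 is a methylene end with two hydrogens. The reaction reads `CC(C)(C)[C:9](=[CH2:7])[N-:3][N+:2]#[C:1]C>>CC(C)(C)[C:9]1=[N:3][N:2]=[C:1](C)[CH2:7]1`. As drawn, from left to right, this step is a 1,5-electrocyclisation of an N-vinyl nitrile imine.

Take the reactant as a chain of five heavy atoms in the order C1, N2, N3, C9, C7. C1 is joined to N2 by a triple bond, and N2 carries the formal positive charge. N3 carries the formal negative charge and has two neighbours, N2 and C9, each joined to it by a single bond as drawn. These three atoms, C1, N2 and N3, make up the nitrile imine. C9 has three neighbours: N3, the central carbon of the tert-butyl group, and C7, to which it is joined by a double bond. C9 and C7 make up the vinyl group on N3. The two ends of the chain, C1 and C7, share no bond in the reactant. C1, N2, N3 and C9 carry no hydrogen.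

Now the changes as drawn. C1-C7 forms, and this new bond closes the chain. C9-C7 drops to a single bond. N3-C9 rises to a double bond. C1-N2 goes from a triple bond to a double bond. No bond breaks, and the methyl and tert-butyl groups keep their places. The product, `C[C:1]1=[N:2][N:3]=[C:9](C(C)(C)C)[CH2:7]1`, is a neutral five-membered ring with the formal charges gone, and its C7 is a ring methylene between C1 and C9.

Counted from the reactant at its lowest located minimum; in this class one molecule passes through the saddle point; all at B3LYP-D3(BJ)/def2-SVP, geometries and harmonic frequencies too, as an ideal gas at 298.15 K and 1 atm. The Gibbs free energy of activation is the electronic barrier plus the changes in zero-point energy and thermal enthalpy, plus the entropy term, which is minus the temperature times the change in entropy. In electronic energy 17.9 kcal/mol, in free energy 18.5 kcal/mol: this reaction's correction comes to +0.6 kcal/mol. The entropy term alone comes to +2.0 kcal/mol: a single molecule keeps its translation and nearly all its rotation on the way to the saddle point. Four in five of 99 counted reactions of the class show a correction from -0.1 kcal/mol to +1.2 kcal/mol, median +0.7 kcal/mol; here it lies inside that range. Adding 0.7 kcal/mol to the electronic barrier of each of these reactions gave the one in free energy to within 0.8 kcal/mol in at least four cases in five: the margin to keep. For this reaction the sum is 18.6 kcal/mol, the computed barrier 18.5 kcal/mol: a gap of 0.1 kcal/mol, inside the margin.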